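What joins what in this step, and what margin should I keep on a further step of its kind?

Begin with the groups that sit at the reacting atoms, as the drawing has them: `[CH:6]#[N+:8][NH-:1].COC[C:2](C(=O)OC)=[O:4]>>COC[C@:2]1(C(=O)OC)[NH:1][N:8]=[CH:6][O:4]1`. The step drawn here, read from left to right, is a 1,3-dipolar cycloaddition of a nitrile imine to a carbonyl group.

The nitrile imine is a chain of three heavy atoms: C6 carries one hydrogen and a triple bond to N8, N8 bears the positive formal charge, and N1, with one hydrogen, bears the negative one. The other molecule is a methyl ester with a ketone next to it: C2 is the ketone carbon, double-bonded to O4, and its two further neighbours are the methoxymethyl group and the carbon of the ester group. The product side holds one molecule, a five-membered ring that runs O4, C2, N1, N8, C6 and back to O4. Two bonds are new: C6-O4 forms at the carbon end of the nitrile imine, and N1-C2 forms at its nitrogen end. No bond breaks as drawn. O4-C2 drops to a single bond, and C6-N8, triple on the left, stands double on the right. N8 and N1 carry no formal charge in the ring. C2 bears four different groups in the product, and the drawing fixes its configuration.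

The comparison is of electronic energies in the gas phase; a reaction energy is the difference between the separate, relaxed molecules of the two sides; both levels are run on one set of geometries, from B3LYP-D3(BJ)/def2-SVP. This step's reaction energy reads -58.7 kcal/mol at M06-2X/def2-TZVP and -60.7 kcal/mol at ωB97M-V/def2-TZVP: the reaction energy shifts by -2.0 kcal/mol. Among the 67 steps counted for this class, the shift has a median of -2.0 kcal/mol, eight of ten from -2.9 kcal/mol to -1.3 kcal/mol; this step, one of those counted, lies inside that span. On a further step of the class, the estimate of the reaction energy at ωB97M-V/def2-TZVP is the value at M06-2X/def2-TZVP less 2.0 kcal/mol, usually to within 0.9 kcal/mol, that span's farthest reach from its median; it is the shift's spread that the margin measures: how near either level comes to the true value is another matter. Worked on this step, -58.7 kcal/mol less 2.0 kcal/mol makes -60.7 kcal/mol: the value at ωB97M-V/def2-TZVP, to the tenth.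

How often such an estimate holds was counted on some computed cases of the class; for further cases it may hold less often.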